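`CS[C:9]1=[C:8](C)[C@:7]2(C)[N:4]=[N:2][C@H:11]1[N:1]=[N:10]2`

The bonds to settle are C7-N10 and N1-C11, in the reaction `CS[C:9]1=[C:8](C)[C@:7]2(C)[N:4]=[N:2][C@H:11]1[N:1]=[N:10]2>>CS[c:9]1[cH:11][n:2][n:4][c:7](C)[c:8]1C.[N:1]#[N:10]`. As drawn, from left to right, this step is a retro-Diels-Alder loss of dinitrogen from the bicyclic adduct of an azine and an alkyne.

What does the reactant hold? It is a bicycle of eight ring atoms with C7 and C11 as bridgeheads. Three bridges of two atoms run between them: C8 and C9, joined by a carbon-carbon double bond; N4 and N2, joined by a nitrogen-nitrogen double bond; and N10 and N1, joined by a second nitrogen-nitrogen double bond.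

What sits on these atoms? Bridgehead C7 carries a methyl group and bridgehead C11 a hydrogen. On the carbon bridge, C8 carries a methyl group and C9 a methylthio group.

What do the two breaking bonds release? The bridge of N10 and N1 departs as a molecule of its own, and N10-N1 becomes a triple bond.

What is new in the other product? The two remaining bridges and both bridgeheads make up a six-membered aromatic ring. C7-N4, C7-C8, C11-N2 and C11-C9 each gain double-bond character, and N2-N4 is an aromatic ring bond in place of the double bond drawn in the adduct. C7 now has three neighbours, C8, N4 and its methyl group, and C11 has C9, N2 and its hydrogen.

B3LYP-D3(BJ)/def2-SVP for energies, geometries and harmonic frequencies alike, an ideal gas at 298.15 K and 1 atm; in this class one molecule passes through the saddle point, and barriers count from the reactant at its lowest located minimum. To reach a free energy of activation the electronic barrier is corrected for zero-point energy, for thermal enthalpy and, through minus the temperature times its change, for entropy. This step's barrier goes from 1.5 kcal/mol in electronic energy to 0.6 kcal/mol in free energy: by -0.9 kcal/mol. -0.1 kcal/mol is the entropy term by itself: translation and nearly all rotation of the single molecule carry through to the saddle point unchanged. With 53 of the class's steps counted the median correction is -0.8 kcal/mol; four in five range from -1.0 kcal/mol to -0.7 kcal/mol; the step told here lies inside that range. The rule to carry over: electronic barrier less 0.8 kcal/mol gives the barrier in free energy, within 0.2 kcal/mol for at least four in five counted steps. The rule's answer for this step is 0.7 kcal/mol, the calculated barrier 0.6 kcal/mol; they part by 0.1 kcal/mol: inside the margin.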